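The bonds to be made and broken are read from the drawn step, `CC[C:6]([C-:8](S(C)(=O)=O)[N+:5](C)=[CH2:7])=[O:1]>>CC[C:6]1=[C:8](S(C)(=O)=O)[N:5](C)[CH2:7][O:1]1`. As drawn, from left to right, this step is a ring closure of an acyl azomethine ylide to a 4-oxazoline. The one new bond is C7-O1, and no pair of atoms loses its bond outright. On the left stands an open-chain molecule with formal charges on two directly bonded atoms: C8 carries the negative charge and N5 the positive one. C8 bears a methylsulfonyl group and is bonded to the carbonyl carbon C6, which bears an ethyl group and the oxygen O1. N5 bears a methyl group and is joined by a double bond to C7, a methylene end with two hydrogens. On the right stands a molecule with no formal charges, a five-membered ring that holds one oxygen and one nitrogen. C6-O1 drops to a single bond, and O1 is now bonded to two carbons, C6 and C7. N5-C7 drops to a single bond, and N5 is now a neutral nitrogen bonded to three carbons. C8-C6 rises to a double bond, which lies in the ring and has the methylsulfonyl group on C8 and the ethyl group on C6. The two levels differ in how the energy is computed, not in the structures: the geometries are those of B3LYP-D3(BJ)/def2-SVP; each reaction energy is taken between the reactant and the product, each at its lowest located minimum; the comparison is of electronic energies in the gas phase. At M06-2X/def2-TZVP this step's reaction energy is -16.9 kcal/mol; at ωB97M-V/def2-TZVP it is -17.5 kcal/mol: the reaction energy shifts by -0.6 kcal/mol. For this class (55 counted steps), the median shift is -1.2 kcal/mol, with eight of ten between -1.5 kcal/mol and -0.7 kcal/mol; this step is among those counted and lies over that span. With a further step of this class in hand, take 1.2 kcal/mol off the value at M06-2X/def2-TZVP, and the result estimates that step's reaction energy at ωB97M-V/def2-TZVP; 0.5 kcal/mol is the margin, as far as that span reaches from the median; it is the shift's spread that the margin measures: how near either level comes to the true value is another matter. This step by the rule: -16.9 kcal/mol less 1.2 kcal/mol comes to -18.1 kcal/mol; the calculation at ωB97M-V/def2-TZVP has -17.5 kcal/mol, a gap of 0.6 kcal/mol, outside the margin; taken over unchanged, the value at M06-2X/def2-TZVP would lie just as far, 0.6 kcal/mol, from the one at ωB97M-V/def2-TZVP.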